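Question: how high is the barrier for the addition of `NC(=O)OO` across the double bond of `C=C(C)C`, and by how much does the number differ between the levels applied to it?

Answer. Start from the labelled reaction, `N[C:1](=O)[O:7]O.C[C:8](C)=[CH2:9]>>C[C:8](C)([C:1](N)=O)[CH2:9][O:7]O`. In the first reactant, C1 is a carbonyl carbon that carries an amino group and the oxygen O7, and O7 in turn carries a hydroxyl group. In the alkene, C8 bears two methyl groups, while C9 is an unsubstituted methylene end. The product `C[C:8](C)([CH2:9][O:7]O)[C:1](N)=O` has the carbamoyl carbon on C8 and the hydroperoxy oxygen on C9. Reading the two sides against each other, C8-C1 forms, C9-O7 forms, C1-O7 breaks, and C8-C9 drops to a single bond. The oxygen-oxygen bond is drawn the same on both sides, as is the carbonyl group. At the saddle point the reacting atoms C1, O7, C9 and C8 form a ring of four atoms.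

What does passing through this ring cost, counted from the two free molecules? For the convention, the level is B3LYP-D3(BJ)/def2-SVP in the gas phase and the energies are given in electronic energy, unless something else is named; a barrier is counted from the separated molecules. The optimisation of the saddle point and the minima yields a barrier in electronic energy above the separated molecules at B3LYP-D3(BJ)/def2-SVP in the gas phase that comes to 53.5 kcal/mol.

What do the other two levels give as single points on these structures? Taken in turn, there is a barrier in electronic energy above the separated molecules at M06-2X/def2-TZVP//B3LYP-D3(BJ)/def2-SVP in the gas phase that comes to 62.4 kcal/mol. As for the difference, set against B3LYP-D3(BJ)/def2-SVP, M06-2X/def2-TZVP//B3LYP-D3(BJ)/def2-SVP raises the barrier, counted from the separated molecules, by 8.9 kcal/mol, both in electronic energy in the gas phase. Next comes a barrier in electronic energy above the separated molecules at ωB97M-V/def2-TZVP//B3LYP-D3(BJ)/def2-SVP in the gas phase that comes to 60.3 kcal/mol. Here, set against B3LYP-D3(BJ)/def2-SVP, ωB97M-V/def2-TZVP//B3LYP-D3(BJ)/def2-SVP raises the barrier, counted from the separated molecules, by 6.7 kcal/mol, both in electronic energy in the gas phase.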